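Question: for the hydrogen shift `[H]/N=C(/[N:6]=[CH2:4])[NH:3]N>>[H]/N=C(/[NH:6][CH2-:4])[N:3]=[NH2+]`, describe from the structures which bonds change, and then follow the computed path from the reactant end to the product end, stating where the transition state lies and how high it is.

Answer. The reactant `[H]/N=C(/[N:6]=[CH2:4])[NH:3]N` is built around one central carbon atom that carries three nitrogen substituents. One is an imine nitrogen with its own hydrogen, and it takes no part in the reaction. One is N6, which is doubly bonded to the terminal methylene carbon C4 and bears no hydrogen. One is N3, which bears the hydrogen H3 and an amino group. N3 and N6 are thus both attached to the same carbon, and H3 sits on one of them.

In the product `[H]/N=C(/[NH:6][CH2-:4])[N:3]=[NH2+]` the former H3 stands on N6. As drawn, C4 is now a carbon with a formal negative charge, singly bonded to N6, and N3 is doubly bonded to its neighbouring nitrogen, which carries a formal positive charge. The bond N3-H3 breaks, the bond N6-H3 forms, and C4-N6 drops to a single bond. The hydrogen passes between two nitrogen atoms that are held by a common carbon, so the reacting atoms at the transition state form a ring of four atoms.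

What remains open is this. Does the path run through an intermediate? Where on the path does the transition state lie, and how far have the two bonds to H3 come there? How high is the barrier? Where do the atoms stand, and what is the energy, near the product end?

Two conventions are needed for the answers. On the bonding, by bond order is meant the Wiberg bond order in the IAO basis, by charge the IAO charge. On the energies, barriers are counted from the minimum at the reactant end of the path; unless something else is named they are given in electronic energy, in the gas phase, at B3LYP-D3(BJ)/def2-SVP.

As to the course of the reaction, the path runs in one stage. The place to look at on the way is the hydrogen H3 between its two nitrogen atoms, and in the calculation the transition state comes at 56% of the stretch of the path in which the bonds change. The distances of H3 to both nitrogen atoms are the quantities of interest there: at 56% of the stretch of the path in which the bonds change the electronic energy at B3LYP-D3(BJ)/def2-SVP in the gas phase is 43.0 kcal/mol above the minimum at the reactant end of the path, with N6-H3 at 1.24 Å (bond order 0.50), N3-H3 at 1.42 Å (0.36). On the comparison of the two bonds, N3-H3 and N6-H3 are about equally far along at the transition state. As to the character of the saddle point, judged by how far the bond changes have come, the transition state is central.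

The top of the path corresponds to a barrier of 43.0 kcal/mol in electronic energy above the minimum at the reactant end of the path at B3LYP-D3(BJ)/def2-SVP in the gas phase. A single-point energy on the same geometries yields a barrier of 47.2 kcal/mol in electronic energy above the minimum at the reactant end of the path at ωB97M-V/def2-TZVP//B3LYP-D3(BJ)/def2-SVP in the gas phase.

Beyond the transition state the thing to watch is again H3: how close it has come to N6, what is left of its bond to N3, and what the energy is once the hydrogen has settled. Close to the product end, at 96% of the stretch of the path in which the bonds change the electronic energy at B3LYP-D3(BJ)/def2-SVP in the gas phase is 33.4 kcal/mol above the minimum at the reactant end of the path, with N6-H3 at 1.03 Å (bond order 0.80), N3-H3 at 1.88 Å (0.06).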